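Look at the two drawings with me. In the 1-aminoethyl member the reaction is `C[NH:3][CH3:8].CC(N)[CH:7]=[CH2:2]>>C[N:3]=[CH2:8].CC(N)[CH2:7][CH3:2]`, and in the methyl member it is `C[CH:7]=[CH2:2].C[NH:3][CH3:8]>>C[N:3]=[CH2:8].C[CH2:7][CH3:2]`. The amine `C[NH:3][CH3:8]` is the same molecule in both. N3 carries H3, and its neighbour C8 carries H8. The alkene offers C7 and C2, drawn with a double bond between them. What has to happen between the reactant picture and the product picture? C7-H3 forms and C2-H8 forms, N3-H3 breaks and C8-H8 breaks. C8-N3 rises to a double bond, and C7-C2 drops to a single bond. At the saddle point the reacting atoms form a ring of six atoms.

Where does the one change sit? On C7 itself, an atom that receives a hydrogen. C7 bears either a methyl group or a 1-aminoethyl group, a carbon with an amino group and a methyl group on it.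

What would you say from the structures alone? The forecaster reasoned that the branched group would take up room around C7 where the amine has to come close. It thought that the amino group one carbon off would pull electron density from C7 by induction, and that C7 would then accept H3 less willingly. The methyl group was expected to donate and to help. Putting the two penalties side by side, the forecaster expected the methyl member to have the lower barrier.

Before any energy, the conventions: the level is B3LYP-D3/TZVP in the gas phase and the energies are given in electronic energy, unless something else is named; a barrier is counted from the separate reactants, each as the data set optimised it on its own. The energies are the RGD1 data set's own, at B3LYP-D3/TZVP; the set assigned each saddle point to its reaction with a trained classifier and reports no path followed from any of them at a DFT level; bond orders and charges are ours, at B3LYP-D3(BJ)/def2-SVP on the data set's geometries. On which member it is: the blind forecast that the methyl member would have the lower barrier does not hold: the barrier in electronic energy at B3LYP-D3/TZVP in the gas phase (above the separate reactants, each as the data set optimised it on its own) for the methyl member, 41.5 kcal/mol, is higher than that for the 1-aminoethyl member, 40.2 kcal/mol. For the size of the gap, the blind forecast of 1.5 kcal/mol for the gap by which the methyl member would lie below the other, both barriers taken in electronic energy at B3LYP-D3/TZVP in the gas phase (above the separate reactants, each as the data set optimised it on its own), came out 2.8 kcal/mol too large. Read from one member to the other, the barrier in electronic energy at B3LYP-D3/TZVP in the gas phase (above the separate reactants, each as the data set optimised it on its own) of the 1-aminoethyl member lies 1.3 kcal/mol below that of the methyl member.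

Now the two saddle points. A word on the measure: by bond order is meant the Wiberg bond order in the IAO basis, at B3LYP-D3(BJ)/def2-SVP on the data set's geometries. The group stands on C7. The bond to ask about at once is the one from C7 to H3, and here the share of its change in bond order that H3-C7 has made at the transition state of the methyl member, 38%, and the share of its change in bond order that C7-H3 has made at the transition state of the 1-aminoethyl member, 41%, are about the same. H3 comes from N3, where the share of its change in bond order that N3-H3 has made at the transition state of the methyl member, 40%, and that at the transition state of the 1-aminoethyl member, 43%, are about the same, and in length N3-H3 at the transition state of the methyl member, 1.22 Å, and that bond at the transition state of the 1-aminoethyl member, 1.24 Å, are about the same. What about the other hydrogen? At the carbon that receives it, the share of its change in bond order that H8-C2 has made at the transition state of the methyl member, 55%, and the share of its change in bond order that C2-H8 has made at the transition state of the 1-aminoethyl member, 52%, are about the same, and H8-C2 at the transition state of the methyl member, 1.33 Å, and C2-H8 at the transition state of the 1-aminoethyl member, 1.35 Å, are about the same. At the carbon that gives it up, the share of its change in bond order that C8-H8 has made at the transition state of the methyl member, 55%, and that at the transition state of the 1-aminoethyl member, 53%, are about the same, and C8-H8 at the transition state of the methyl member, 1.43 Å, and that bond at the transition state of the 1-aminoethyl member, 1.40 Å, are about the same.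

Inside each member you can set the two new bonds side by side. In one, C7-H3 at the transition state of the 1-aminoethyl member, 1.41 Å, is longer than C2-H8, 1.35 Å. In the other, H3-C7 at the transition state of the methyl member, 1.44 Å, is longer than H8-C2, 1.33 Å, and at the transition state of the methyl member, H3-C7 is less advanced than H8-C2. Among its breaking bonds, at the transition state of the methyl member, N3-H3 is less advanced than C8-H8. As for where the saddle point lies, the transition state is central in both members. And where does the step finish in energy? The calculation finds that the reaction energy in electronic energy at B3LYP-D3/TZVP in the gas phase (between the molecules of the two sides, each as the data set optimised it on its own) for the methyl member, -6.6 kcal/mol, and that for the 1-aminoethyl member, -6.7 kcal/mol, are about the same.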